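The bonds to be made and broken are named by the labels of the drawn step `Fc1cccc([CH:1]=[CH2:2])c1.FC(F)(F)[C:5](=[O:4])[O:8][OH:9]>>Fc1cccc([C@@H:1]2[CH2:2][O:9]2)c1.FC(F)(F)[C:5]([OH:4])=[O:8]`: C2-O9, C1-O9 and H9-O4 form, while O9-O8 and O9-H9 break. O9 ends up bonded to both C1 and C2, and H9 ends up on O4. In the same step C2-C1 drops to a single bond, O8-C5 rises to a double bond and C5-O4 drops to a single bond. As drawn, from left to right, this step is an epoxidation of an alkene by a peracid (the Prilezhaev reaction).

The saddle point and the minima on both sides were optimised at B3LYP-D3(BJ)/def2-SVP, and every other level is a single point on those geometries. How high is the barrier at each level, and how far do the numbers differ from one level to another? What does each level give for the whole step? Read every energy as electronic energy at B3LYP-D3(BJ)/def2-SVP in the gas phase unless the sentence names something else, and every barrier as measured from the separated molecules.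

The geometry's own level gives a barrier of 7.3 kcal/mol in electronic energy above the separated molecules at B3LYP-D3(BJ)/def2-SVP in the gas phase. Exchanging the functional on the same basis set brings a barrier of 11.1 kcal/mol in electronic energy above the separated molecules at PBE0-D3(BJ)/def2-SVP//B3LYP-D3(BJ)/def2-SVP in the gas phase. The next two single points share a functional and differ in basis set. The first of them yields a barrier of 19.7 kcal/mol in electronic energy above the separated molecules at M06-2X/6-31G(d)//B3LYP-D3(BJ)/def2-SVP in the gas phase. The second yields a barrier of 21.7 kcal/mol in electronic energy above the separated molecules at M06-2X/def2-TZVP//B3LYP-D3(BJ)/def2-SVP in the gas phase. The remaining single point returns a barrier of 18.6 kcal/mol in electronic energy above the separated molecules at ωB97M-V/def2-TZVP//B3LYP-D3(BJ)/def2-SVP in the gas phase.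

Now the whole step, from `C=Cc1cccc(F)c1` and `O=C(OO)C(F)(F)F` to `Fc1cccc([C@@H]2CO2)c1` and `O=C(O)C(F)(F)F`. The geometry's own level gives a reaction energy in electronic energy between the separate, relaxed molecules of the two sides at B3LYP-D3(BJ)/def2-SVP in the gas phase that comes to -49.6 kcal/mol. The single point on the same basis set gives a reaction energy in electronic energy between the separate, relaxed molecules of the two sides at PBE0-D3(BJ)/def2-SVP//B3LYP-D3(BJ)/def2-SVP in the gas phase that comes to -55.4 kcal/mol. The pair that shares a functional comes next, beginning with a reaction energy in electronic energy between the separate, relaxed molecules of the two sides at M06-2X/6-31G(d)//B3LYP-D3(BJ)/def2-SVP in the gas phase that comes to -56.3 kcal/mol. Its second member gives a reaction energy in electronic energy between the separate, relaxed molecules of the two sides at M06-2X/def2-TZVP//B3LYP-D3(BJ)/def2-SVP in the gas phase that comes to -55.6 kcal/mol. The remaining single point returns a reaction energy in electronic energy between the separate, relaxed molecules of the two sides at ωB97M-V/def2-TZVP//B3LYP-D3(BJ)/def2-SVP in the gas phase that comes to -52.1 kcal/mol.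

The shifts of the barrier against the geometry's own level run through the levels in the same order. For the level on the same basis set, set against B3LYP-D3(BJ)/def2-SVP, PBE0-D3(BJ)/def2-SVP//B3LYP-D3(BJ)/def2-SVP raises the barrier, counted from the separated molecules, by 3.8 kcal/mol, both in electronic energy in the gas phase. The pair that shares a functional comes next, and for its first member, set against B3LYP-D3(BJ)/def2-SVP, M06-2X/6-31G(d)//B3LYP-D3(BJ)/def2-SVP raises the barrier, counted from the separated molecules, by 12.4 kcal/mol, both in electronic energy in the gas phase. For its second member, set against B3LYP-D3(BJ)/def2-SVP, M06-2X/def2-TZVP//B3LYP-D3(BJ)/def2-SVP raises the barrier, counted from the separated molecules, by 14.4 kcal/mol, both in electronic energy in the gas phase. For the remaining single point, set against B3LYP-D3(BJ)/def2-SVP, ωB97M-V/def2-TZVP//B3LYP-D3(BJ)/def2-SVP raises the barrier, counted from the separated molecules, by 11.3 kcal/mol, both in electronic energy in the gas phase.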